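`CS[CH:4]=[C:2]=O.FC(F)(F)c1cccc([CH:6]=[O:7])c1>>CS[C@H:4]1[C:2](=O)[O:7][C@@H:6]1c1cccc(C(F)(F)F)c1`

`O=[C:2]=[CH:4]F.FC(F)(F)c1cccc([CH:6]=[O:7])c1>>O=[C:2]1[C@@H:4](F)[C@H:6](c2cccc(C(F)(F)F)c2)[O:7]1`

As drawn, from left to right, either reaction is a [2+2] cycloaddition of a ketene with a carbonyl compound to a beta-lactone.

One substituent separates the two structures: the methylthio member carries a methylthio group on C4 of its ketene, and the fluoro member carries a fluorine atom on that same carbon. In each ketene, C4 holds the varied group and one hydrogen and is doubly bonded to C2, and C2 is doubly bonded to its oxygen. The partner in both reactions is one aldehyde: a benzene ring bearing a formyl group, whose carbon C6 holds one hydrogen and is doubly bonded to O7, with a trifluoromethyl group meta to that formyl group on the ring. Two bonds form in both reactions: C4-C6 joins the substituted ketene carbon to the aldehyde carbon, and C2-O7 joins the central ketene carbon to the aldehyde oxygen. C4-C2 drops to a single bond, and C6-O7 drops to a single bond. The varied group therefore stands directly on an atom that gains a new bond, and one bond away from C2. Each product is a four-membered lactone ring of three carbons and one oxygen. Around this ring run C2, C4, C6 and O7; C2 keeps its oxygen as a carbonyl group outside the ring, C4 bears the varied group, and C6 bears the aryl ring.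

The energies at both levels rest on the geometries optimised at B3LYP-D3(BJ)/def2-SVP; a barrier means, for both members, the height above the separated molecules; the barriers are told in electronic energy, in the gas phase; no lower barrier is named where the two lie within 1.0 kcal/mol.

At B3LYP/def2-SVP, the methylthio member has a barrier of 17.2 kcal/mol and the fluoro member one of 9.8 kcal/mol: the fluoro member has the lower one, by 7.4 kcal/mol.

The barriers at B3LYP-D3(BJ)/def2-SVP are 12.4 kcal/mol for the methylthio member and 5.7 kcal/mol for the fluoro member: the two lie 6.7 kcal/mol apart, and the fluoro member has the lower barrier.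

Between B3LYP/def2-SVP and B3LYP-D3(BJ)/def2-SVP the two barriers move by -4.8 kcal/mol (the methylthio member) and -4.1 kcal/mol (the fluoro member); the gap, the fluoro member's barrier less the methylthio member's, goes from -7.4 kcal/mol to -6.7 kcal/mol: a move of 0.7 kcal/mol.

Over 461 counted pairs, made of 357 reactions of this class, barriers move by 5.6 kcal/mol in the median, gaps by 0.7 kcal/mol, each taken without its sign; in eight of ten pairs the gap moves by 1.4 kcal/mol at most; counted over the 356 pairs whose gap is called at B3LYP/def2-SVP: the same order at B3LYP-D3(BJ)/def2-SVP in 318, the other order in 1, too close to call in 37; this pair is among those counted.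

Where a further pair of the class comes in, the estimate of the gap at B3LYP-D3(BJ)/def2-SVP is the gap at B3LYP/def2-SVP, to within 1.4 kcal/mol in eight cases of ten; against a gap's 0.7 kcal/mol, a barrier's own median move is 5.6 kcal/mol: twice as much or more; none of these numbers says how accurate either level is.

For this pair the gap's move is 0.7 kcal/mol: within the 1.4 kcal/mol of eight in ten; the fluoro member has the lower barrier at B3LYP/def2-SVP and at B3LYP-D3(BJ)/def2-SVP alike: the order holds.

How often such an estimate holds was counted on some computed cases of the class; for further cases it may hold less often.

B3LYP-D3(BJ)/def2-SVP puts the barriers too low: on the same geometries ωB97M-V/def2-TZVP gives 20.5 kcal/mol for the methylthio member and 11.1 kcal/mol for the fluoro member.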